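Good morning, and here is the step we will work through today: `C/[CH:8]=[CH:4]/[CH2:7][O:2]/[CH:9]=[CH:5]/c1cccc(C#N)c1>>C[C@H:8]([CH:4]=[CH2:7])[C@H:5](c1cccc(C#N)c1)[CH:9]=[O:2]`.

The forecaster reasoned that six atoms would close into a cyclic array. That was the opening thought, before any distance or energy came into play. You can trace the same six atoms yourself, so read the labels with me. O2 sits between C7 and C9. C9 is double-bonded to C5, and C5 carries the aryl ring with its cyano group. On the other side, C7 is joined to C4, and C4 is double-bonded to C8, which carries the methyl group.

What has to change on the way to the product? C5-C8 forms and O2-C7 breaks. C9-O2 rises to a double bond, C7-C4 rises to a double bond, C5-C9 drops to a single bond and C4-C8 drops to a single bond. So C9 ends up as an aldehyde carbon and C7 as a methylene end.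

The step drawn here, read from left to right, is a Claisen-type [3,3]-sigmatropic rearrangement of an allyl vinyl or allyl aryl ether, sulfide or amine.

Now follow the forecast, one question at a time. What would pay for the step? The forecaster argued that the driving force should come from trading a carbon-oxygen single bond and a carbon-carbon pi bond for a much stronger carbonyl pi bond.

How high would the climb be? The forecaster expected the aryl ring on C5 to stabilise radical-like character developing there. It expected that help to ease the barrier slightly.

And the distances at the top of the climb? Look again at the two carbons of the new bond: C8 has its methyl group and C5 has its aryl ring. The forecaster expected these two groups to lengthen the forming bond slightly. It reasoned that the breaking of O2-C7 should be moderately advanced by then.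

What would the whole transition state look like? The forecaster judged that it should be central, neither very early nor very late.

Now you can open the calculation. It locates a saddle point at which the reacting atoms form a ring of six atoms in the chair shape, lying roughly as in the chair form of cyclohexane. The path has a single stage.

Take the forming bond, with C5-C8 measuring 1.55 Å at the product end of the path. The optimised structure has C5-C8 measuring 2.44 Å at the transition state. The forecast of 2.20 Å for C5-C8 was 0.24 Å too short.

Turn to the breaking bond, with O2-C7 measuring 1.43 Å at the reactant end of the path. Here the calculation has O2-C7 measuring 2.04 Å at the transition state. The forecast of 1.95 Å for O2-C7 was 0.09 Å too short, which counts as a hit.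

Distances are one measure, and we need two others. For those, by bond order is meant the Wiberg bond order in the IAO basis, by charge the IAO charge, at B3LYP-D3(BJ)/def2-SVP.

What happens at the two ends of the breaking bond? On the oxygen you read a charge of -0.32 e on O2 at the reactant end of the path and a charge of -0.42 e on O2 at the transition state. On the carbon you read a charge of -0.04 e on C7 at the reactant end of the path and a charge of -0.14 e on C7 at the transition state. Now the two ends of the forming bond, with a charge of -0.21 e on C5 at the reactant end of the path and a charge of -0.19 e on C5 at the transition state, then a charge of -0.11 e on C8 at the reactant end of the path and a charge of -0.04 e on C8 at the transition state.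

Next, walk around the ring. You find a C5-C8 bond order of 0.26 and an O2-C7 bond order of 0.34. Beside them stand a C9-O2 bond order of 1.47 and a C7-C4 bond order of 1.45. The remaining ring bonds show a C5-C9 bond order of 1.40 and a C4-C8 bond order of 1.48.

How far has each bond come on its way? C5-C8 stands at 27% of its change in bond order, and O2-C7 stands at 64% of its change in bond order. The two forming and breaking bonds have made 45% of their change in bond order on average. The calculation also returns a synchronicity of 0.60 at the transition state. The blind forecast that the transition state would be central holds: the transition state is central.

That leaves the energy, and we need to fix its terms. Unless something else is named, an energy here is an electronic energy at ωB97X-D/def2-SVP on geometries from B3LYP-D3(BJ)/def2-SVP in the gas phase and a barrier is counted from the reactant at its lowest located minimum.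

Where does the step end up? The calculation arrives at a reaction energy of -11.9 kcal/mol at ωB97X-D/def2-SVP//B3LYP-D3(BJ)/def2-SVP in the gas phase, in electronic energy, between the reactant and the product, each at its lowest located minimum.

Does the surrounding medium change the climb? At B3LYP-D3(BJ)/def2-SVP, in electronic energy, a conductor-like polarizable continuum model of acetonitrile in place of the gas phase lowers the barrier, counted from the reactant at its lowest located minimum, by 1.4 kcal/mol. At B3LYP-D3(BJ)/def2-SVP, in electronic energy, the SMD (solvation model based on density) continuum model of toluene in place of the gas phase moves the barrier, counted from the reactant at its lowest located minimum, by 0.2 kcal/mol: the two values count as about the same.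

And how high is the climb across the methods? In the calculation, with the saddle point and the minima on both sides kept as optimised at B3LYP-D3(BJ)/def2-SVP, the barrier in electronic energy above the reactant at its lowest located minimum in the gas phase comes to 24.8 kcal/mol at B3LYP-D3(BJ)/def2-SVP, 30.5 kcal/mol at M06-2X/6-311+G(d,p), 27.2 kcal/mol at PBE0-D3(BJ)/def2-TZVP, 30.9 kcal/mol at ωB97X-D/def2-TZVP and 32.0 kcal/mol at ωB97X-D/def2-SVP. The blind forecast of 29.0 kcal/mol for the barrier in electronic energy above the reactant at its lowest located minimum at ωB97X-D/def2-SVP//B3LYP-D3(BJ)/def2-SVP in the gas phase was 3.0 kcal/mol too low.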